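Start with the drawing for the methyl member: `C/[N+:7]([CH2-:9])=[CH:6]/C.C[CH:4]=[CH2:3]>>C[N:7]1[CH2:9][C@@H:4](C)[CH2:3][C@H:6]1C`. The dipole `C/[N+:7]([CH2-:9])=[CH:6]/C` carries a methyl group on C6 and another on N7, and C9 is a bare methylene end. The alkene partner is `C[CH:4]=[CH2:3]` in the methyl member and `CO[CH:4]=[CH2:3]` in the methoxy member. That group on C4 is the one change, and it sits directly on a reacting atom. C9-C4 forms at that substituted carbon, and C6-C3 forms at the unsubstituted alkene end. The two new bonds close a five-membered ring, `C[C@H]1C[C@@H](C)N(C)C1` in one member and `CO[C@H]1C[C@@H](C)N(C)C1` in the other. The transition state of each member is exo.

The forecaster reasoned that this dipole was strongly nucleophilic and that its filled orbital would reach toward the empty orbital of the alkene. A methoxy group on C4 should push electron density into the double bond and weaken that main interaction. A methyl group would do this only weakly. The forecaster thought the filled orbital of the methoxy alkene would partly make up for this. The forecaster argued that pairing C4 with C9 was the less polarized choice for this alkene, so it expected the compensation to be incomplete. The forecaster concluded that the methyl member would have the lower barrier, and it guessed a size for the gap.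

The setting, unless another is named: electronic energy, ωB97M-V/def2-TZVP//B3LYP-D3(BJ)/def2-SVP, the gas phase, with a barrier measured from the separated molecules. The blind forecast that the methyl member would have the lower barrier holds: the barrier in electronic energy above the separated molecules at ωB97M-V/def2-TZVP//B3LYP-D3(BJ)/def2-SVP in the gas phase for the methyl member, 2.5 kcal/mol, is lower than that for the methoxy member, 4.7 kcal/mol. As for the size of the gap, the blind forecast of 1.5 kcal/mol for the gap by which the methyl member would lie below the other, both barriers taken in electronic energy above the separated molecules at ωB97M-V/def2-TZVP//B3LYP-D3(BJ)/def2-SVP in the gas phase, came out 0.7 kcal/mol too small, which counts as a hit. In the calculation, the barrier in electronic energy above the separated molecules at ωB97M-V/def2-TZVP//B3LYP-D3(BJ)/def2-SVP in the gas phase of the methoxy member lies 2.2 kcal/mol above that of the methyl member.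

Now to the transition state of each member. The charges are IAO charges and the bond orders are of Wiberg's kind, in the IAO basis, at B3LYP-D3(BJ)/def2-SVP. C9-C4 is the new bond at the carbon that carries the group. At its two ends, the charge on C4 at the transition state of the methyl member, -0.15 e, is more negative than that at the transition state of the methoxy member, 0.02 e, and the charge on C9 at the transition state of the methoxy member, -0.35 e, is more negative than that at the transition state of the methyl member, -0.32 e. C6-C3 is the other new bond. At its ends, the charge on C3 at the transition state of the methyl member, -0.33 e, is more positive than that at the transition state of the methoxy member, -0.36 e, and the charge on C6 at the transition state of the methyl member, -0.12 e, is more negative than that at the transition state of the methoxy member, -0.09 e.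

How evenly do the two new bonds form in each member? At the transition state of the methyl member, C6-C3 and C9-C4 are about equally far along, and at the transition state of the methoxy member, C6-C3 and C9-C4 are about equally far along. The two members are about the same in the share of its change in bond order that C6-C3 has made and the share of its change in bond order that C9-C4 has made, all at the transition state. As for the place of the saddle point on the path, the transition state is early in both members.

At the end of the path stand the ring products, and the reaction energy in electronic energy between the separate, relaxed molecules of the two sides at ωB97M-V/def2-TZVP//B3LYP-D3(BJ)/def2-SVP in the gas phase for the methoxy member, -67.7 kcal/mol, is higher than that for the methyl member, -71.3 kcal/mol. Back at the barriers, the barrier in electronic energy above the separated molecules at B3LYP-D3(BJ)/def2-SVP in the gas phase for the methoxy member, 1.4 kcal/mol, is higher than that for the methyl member, -0.6 kcal/mol.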